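On seeing the structures, the forecaster thought of a hydroxymethyl carbon handed from one oxygen to another within a small ring. The forecaster reasoned that such a four-centre arrangement should be costly. It reasoned further that the hydroxyl group on the migrating carbon would support cationic character there as the old carbon-oxygen bond weakens, and that this should moderate the barrier. The forecaster judged that the cumulated product would place the product side above the reactant, and it inferred that the transition state should be late. The forming bond to the methoxy oxygen was expected to be long at the transition state, while the breaking bond between the central carbon and that oxygen was expected to be considerably stretched.

The structures themselves set the frame. The reactant is `C=[C:6]([O:7]C)[O:9][CH2:1]O`. In it C6 carries a terminal methylene group by a double bond and two oxygen atoms, O7 and O9. O7 bears a methyl group. O9 is bonded to C1, a methylene carbon that also bears a hydroxyl group. The products are `C[O:7][CH2:1]O` and `C=[C:6]=[O:9]`. Between reactant and products C1-O7 forms, C1-O9 breaks and C6-O7 breaks, and C6-O9 rises to a double bond. No hydrogen changes its place. The reacting atoms C1, O9, C6 and O7 form a ring of four atoms at the saddle point.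

The question that comes next is what the geometry of that ring looks like. The calculation gives 2.34 Å for C1-O7 and 2.30 Å for C1-O9 and 1.43 Å for C6-O7 at the transition state. The two contacts of C1 can be set side by side: C1-O9 at the transition state, 2.30 Å, is shorter than C1-O7, 2.34 Å. For what follows, by bond order is meant the Wiberg bond order in the IAO basis, by charge the IAO charge, at B3LYP-D3(BJ)/def2-SVP on the data set's geometries. The calculation gives C1-O7 with a bond order of 0.17 at the transition state and C1-O9 with a bond order of 0.25. The bonds at the central carbon appear as C6-O7 with a bond order of 0.90 and C6-O9 with a bond order of 1.33. On the two breaking bonds: the bond order of C6-O7 at the transition state, 0.90, is larger than that of C1-O9, 0.25. Expressed as shares of the change between reactant and products, C1-O9 has made 73% of its change in bond order at the transition state, and C1-O7 has made 17% of its change in bond order. For the third bond, C6-O7 has made 11% of its change in bond order. As an average, the three forming and breaking bonds have made 34% of their change in bond order on average. The charges at the migrating carbon and the oxygen it is parted from come out as C1 with a charge of 0.14 e and O9 with a charge of -0.58 e. The remaining two ring atoms show C6 with a charge of 0.40 e and O7 with a charge of -0.35 e.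

With the geometry in hand, the height of the saddle point can be asked about. As a convention, barriers are counted from the reactant as the data set optimised it on its own; unless something else is named they are given in electronic energy, in the gas phase, at B3LYP-D3/TZVP. The RGD1 data set gives the energies, at B3LYP-D3/TZVP; ours, on the set's geometries, are the bond orders and charges, at B3LYP-D3(BJ)/def2-SVP; the set assigned the saddle point to this reaction with a trained classifier, and it reports no path followed from it at a DFT level. For the forward direction the calculation gives a 50.0 kcal/mol barrier in electronic energy at B3LYP-D3/TZVP in the gas phase (above the reactant as the data set optimised it on its own). The balance between the two sides is a reaction energy of 9.1 kcal/mol in electronic energy at B3LYP-D3/TZVP in the gas phase (between the molecules of the two sides, each as the data set optimised it on its own). For the back reaction, in which the two product molecules combine, the calculation gives a 40.8 kcal/mol reverse barrier in electronic energy at B3LYP-D3/TZVP in the gas phase (above the separate products, each as the data set optimised it on its own).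

The verdicts can now be taken item by item. On the barrier: the blind forecast of 41.0 kcal/mol for the barrier in electronic energy at B3LYP-D3/TZVP in the gas phase (above the reactant as the data set optimised it on its own) lies 9.0 kcal/mol under the calculated value. On the position of the saddle point: the blind forecast that the transition state would be late does not hold: the saddle point is early. On the forming bond: the blind forecast of 2.02 Å for C1-O7 at the transition state is 0.32 Å shorter than the calculated value. On the breaking bond at the central carbon: the forecast of 1.86 Å for C6-O7 is 0.43 Å longer than the calculated value.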